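`C/[N:8]=[CH:1]/[CH-:3][N+:5]#[C:4]C#N`

One bond has to be made, C4-N8, and the drawing shows where it goes: `C/[N:8]=[CH:1]/[CH-:3][N+:5]#[C:4]C#N>>C[n:8]1[cH:1][cH:3][n:5][c:4]1C#N`. None is drawn as breaking. C4-N5 is a triple bond on the left, C1-N8 a double bond and C3-C1 a single bond, and on the right they stand in the new ring. The left side carries a negative charge on C3 and a positive charge on N5; the right side carries neither. The product is a five-membered ring with two nitrogens, a methyl group on one of them and the cyano group on the carbon between them.

The step drawn here, read from left to right, is a ring closure of a C-imidoyl nitrile ylide to an imidazole.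

Before I plan around this step, I want to pin down what "the barrier" is. How high is the climb from the open chain to the saddle point? Which number do I quote, when one saddle point can be given in several kinds of energy? How far does it move with the method, and how far with the solvent?

What follows is electronic energy at ωB97M-V/def2-TZVP on geometries from B3LYP-D3(BJ)/def2-SVP in the gas phase, with each barrier counted from the reactant at its lowest located minimum, wherever nothing else is named. Start from the bare electronic energy: the step has a barrier that comes to 7.2 kcal/mol in electronic energy above the reactant at its lowest located minimum at ωB97M-V/def2-TZVP//B3LYP-D3(BJ)/def2-SVP in the gas phase. Zero-point energy is the first correction, and with it the step shows a barrier that comes to 7.1 kcal/mol in electronic energy with zero-point energy above the reactant at its lowest located minimum at ωB97M-V/def2-TZVP//B3LYP-D3(BJ)/def2-SVP in the gas phase. Enthalpy comes next, with a barrier that comes to 6.7 kcal/mol in enthalpy above the reactant at its lowest located minimum at ωB97M-V/def2-TZVP//B3LYP-D3(BJ)/def2-SVP in the gas phase. Free energy is next on my list, and here the step has a barrier that comes to 7.5 kcal/mol in free energy (harmonic, 1 atm) above the reactant at its lowest located minimum at ωB97M-V/def2-TZVP//B3LYP-D3(BJ)/def2-SVP in the gas phase.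

The treatment of low modes after Grimme places each vibration's entropy between that of a harmonic oscillator and that of a free rotor, with softer vibrations closer to the rotor, while zero-point energy and enthalpy stay harmonic. With that treatment the step has a barrier that comes to 7.5 kcal/mol in free energy (low modes after Grimme, 1 atm) above the reactant at its lowest located minimum at ωB97M-V/def2-TZVP//B3LYP-D3(BJ)/def2-SVP in the gas phase. The standard state is the last thing to change. The harmonic treatment then gives a barrier that comes to 7.5 kcal/mol in free energy (harmonic, 1 M) above the reactant at its lowest located minimum at ωB97M-V/def2-TZVP//B3LYP-D3(BJ)/def2-SVP in the gas phase. The Grimme treatment gives a barrier that comes to 7.5 kcal/mol in free energy (low modes after Grimme, 1 M) above the reactant at its lowest located minimum at ωB97M-V/def2-TZVP//B3LYP-D3(BJ)/def2-SVP in the gas phase.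

Now hold the structures still and change the method. Level after level on the same structures (the saddle point and the minima on both sides, from B3LYP-D3(BJ)/def2-SVP), the barrier in electronic energy above the reactant at its lowest located minimum in the gas phase reads 4.3 kcal/mol at B3LYP-D3(BJ)/def2-SVP, 5.7 kcal/mol at B3LYP-D3(BJ)/def2-TZVP, 7.1 kcal/mol at M06-2X/6-31G(d), 6.7 kcal/mol at ωB97X-D/6-311+G(d,p) and 7.2 kcal/mol at ωB97M-V/def2-TZVP. Take the method that made the geometries as the yardstick for each of the others in turn. With B3LYP-D3(BJ)/def2-SVP as the reference, B3LYP-D3(BJ)/def2-TZVP//B3LYP-D3(BJ)/def2-SVP gives a barrier, counted from the reactant at its lowest located minimum, that is 1.4 kcal/mol higher, in electronic energy in the gas phase. Likewise, with B3LYP-D3(BJ)/def2-SVP as the reference, M06-2X/6-31G(d)//B3LYP-D3(BJ)/def2-SVP gives a barrier, counted from the reactant at its lowest located minimum, that is 2.8 kcal/mol higher, in electronic energy in the gas phase. And with B3LYP-D3(BJ)/def2-SVP as the reference, ωB97X-D/6-311+G(d,p)//B3LYP-D3(BJ)/def2-SVP gives a barrier, counted from the reactant at its lowest located minimum, that is 2.4 kcal/mol higher, in electronic energy in the gas phase.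

Solvent comes last. At B3LYP-D3(BJ)/def2-SVP, in electronic energy, a conductor-like polarizable continuum model of acetonitrile in place of the gas phase raises the barrier, counted from the reactant at its lowest located minimum, by 1.8 kcal/mol. Next, at B3LYP-D3(BJ)/def2-SVP, in electronic energy, the SMD (solvation model based on density) continuum model of acetonitrile in place of the gas phase raises the barrier, counted from the reactant at its lowest located minimum, by 1.9 kcal/mol. For the other solvent on hand, at B3LYP-D3(BJ)/def2-SVP, in electronic energy, the SMD (solvation model based on density) continuum model of toluene in place of the gas phase moves the barrier, counted from the reactant at its lowest located minimum, by 0.9 kcal/mol: the two values count as about the same.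

The step has a -63.8 kcal/mol reaction energy in electronic energy between the minima at the two ends of the path at B3LYP-D3(BJ)/def2-SVP in the gas phase. It also has a -74.6 kcal/mol reaction energy in electronic energy between the minima at the two ends of the path at ωB97M-V/def2-TZVP//B3LYP-D3(BJ)/def2-SVP in the gas phase.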